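On seeing the structures, the forecaster thought of a four-centre addition of a carbon-hydrogen bond across a carbonyl double bond. The drawn structures fix the bookkeeping: partner A is `[H]/N=[CH:5]/C`, which bears C5 and H5, and partner B is `C#C[C:1](C)=[O:3]`, which bears C1 and O3. C1-C5 forms, O3-H5 forms, C5-H5 breaks, and the double bond C1-O3 drops to a single bond. The product is `[H]/N=[C:5](/C)[C:1](C)([OH:3])C#C`, a tertiary alcohol that keeps the imine and the alkyne as drawn. The reacting atoms C5, H5, O3 and C1 close a ring of four atoms at the saddle point.

The forecaster reasoned that such a ring would bend the angles at the migrating hydrogen badly. It reasoned that the bond from the imine carbon to its hydrogen should be strong, with no neighbouring group to ease its cleavage, and that it would have to be given up before the new bonds could pay anything back. The substituents were expected to help only a little: the forecaster thought the alkynyl group could make the carbonyl carbon a better target for attack, and it thought the methyl group would change nothing. The nitrogen lone pair was expected to stay outside the ring and to give no assistance. The forecaster concluded that the barrier should lie in the range it associated with four-centre hydrogen shifts. For the geometry, the forecaster pictured the hydrogen roughly midway between carbon and oxygen, and it reasoned that the hydrogen should lean toward the oxygen since the new bond to oxygen would end up shorter than the old bond to carbon. With the carbon-carbon bond also expected to be partly made, the forecaster judged that the transition state would be central.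

Geometry comes ahead of energy. In the optimised saddle point the new bond to oxygen appears as O3-H5 measuring 1.30 Å at the transition state. The forecast of 1.24 Å for O3-H5 was 0.06 Å too short, which counts as a hit. The bond being given up by the imine carbon shows C5-H5 measuring 1.47 Å. On this distance, the forecast of 1.48 Å for C5-H5 was 0.01 Å too long, which counts as a hit. The carbon-carbon contact has C1-C5 measuring 2.19 Å, and the vibration that carries the system across the saddle point has a single imaginary frequency of 2329i cm-1.

How far has each bond come? As a convention, bond orders are Wiberg bond orders in the IAO basis and charges are IAO charges, at B3LYP-D3(BJ)/def2-SVP. C5-H5 stands at 71% of its change in bond order at the transition state, whereas C1-C5 stands at 31% of its change in bond order and O3-H5 stands at 31% of its change in bond order. The three forming and breaking bonds have made 44% of their change in bond order on average. As to the position of the saddle point along the path, the blind forecast that the transition state would be central holds: this is a central transition state.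

The height remains. For the energies, barriers are counted from the complex of the two partners; unless something else is named they are given in electronic energy, in the gas phase, at ωB97M-V/def2-TZVP//B3LYP-D3(BJ)/def2-SVP. The calculation finds an 82.9 kcal/mol barrier in electronic energy above the complex of the two partners at ωB97M-V/def2-TZVP//B3LYP-D3(BJ)/def2-SVP in the gas phase. The blind forecast of 56.0 kcal/mol for the barrier in electronic energy above the complex of the two partners at ωB97M-V/def2-TZVP//B3LYP-D3(BJ)/def2-SVP in the gas phase was 26.9 kcal/mol too low.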